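In `Fc1cccc([N:1]=[N+:3]=[N-:6])c1.CO/[CH:7]=[CH:5]/C#N>>CO[C@@H:7]1[N:1](c2cccc(F)c2)[N:3]=[N:6][C@H:5]1C#N` you have to make two bonds, N1-C7 and N6-C5. Nothing is drawn as breaking outright. What do you lose on the way to the right-hand side? N1-N3 drops to a single bond, and C7-C5 drops to a single bond.

Now read the ends off the drawing. N1 is the azide nitrogen that carries the fluorophenyl ring, and N6 is the terminal azide nitrogen. C7 carries the methoxy group, and C5 carries the cyano group. So the substituted nitrogen ends up on the methoxy carbon, and the terminal nitrogen ends up on the cyano carbon. In the product, N1, N3, N6, C5 and C7 make up a five-membered ring.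

The step drawn here, read from left to right, is a 1,3-dipolar cycloaddition of an azide to an alkene.

Where does the geometry come from? The saddle point and the minima on both sides were optimised at B3LYP-D3(BJ)/def2-SVP, and at the saddle point the reacting atoms form a ring of five atoms. The other two levels, B3LYP/def2-SVP and ωB97X-D/def2-TZVP, are single points on those geometries. So here is what you should ask. What does going to each of those levels do to the barrier? How high is the barrier at each one? And what is the reaction energy at each one?

Here the level is B3LYP-D3(BJ)/def2-SVP in the gas phase, energies are told in electronic energy and a barrier is measured from the separated molecules, save where something else is named.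

Take the levels in turn, beginning with the one that keeps the basis set. From B3LYP-D3(BJ)/def2-SVP to B3LYP/def2-SVP//B3LYP-D3(BJ)/def2-SVP the barrier, counted from the separated molecules, rises by 7.6 kcal/mol; both barriers are in electronic energy in the gas phase. And with another functional and another basis set at once? From B3LYP-D3(BJ)/def2-SVP to ωB97X-D/def2-TZVP//B3LYP-D3(BJ)/def2-SVP the barrier, counted from the separated molecules, rises by 8.4 kcal/mol; both barriers are in electronic energy in the gas phase.

So how high is the barrier itself at each level? With the saddle point and the minima on both sides kept as optimised at B3LYP-D3(BJ)/def2-SVP, the barrier in electronic energy above the separated molecules in the gas phase comes to 15.8 kcal/mol at B3LYP-D3(BJ)/def2-SVP, 23.4 kcal/mol at B3LYP/def2-SVP and 24.2 kcal/mol at ωB97X-D/def2-TZVP.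

Now turn to the two ends of the step, the separate molecules on the left and on the right. The calculation gives a reaction energy of -18.3 kcal/mol in electronic energy between the separate, relaxed molecules of the two sides at B3LYP-D3(BJ)/def2-SVP in the gas phase. Next comes a reaction energy of -10.1 kcal/mol in electronic energy between the separate, relaxed molecules of the two sides at B3LYP/def2-SVP//B3LYP-D3(BJ)/def2-SVP in the gas phase. Then comes a reaction energy of -19.1 kcal/mol in electronic energy between the separate, relaxed molecules of the two sides at ωB97X-D/def2-TZVP//B3LYP-D3(BJ)/def2-SVP in the gas phase.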